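Let us start with what is drawn on the board: `CC[CH:7]=[C:5]=O.FC(F)(F)C=[C:4]=[O:3]>>CC[C@H:7]1[C:5](=O)[O:3]/[C:4]1=C/C(F)(F)F`. On the left-hand ketene, `CC[CH:7]=[C:5]=O`, an ethyl group sits directly on C7, and C7 is doubly bonded to C5, which carries the oxygen of that ketene. The partner is `[O:3]=[C:4]=CC(F)(F)F`. Here a trifluoromethyl group sits on the carbon next to C4, and C4 is doubly bonded to O3. So we have one ketene whose alkyl group stands on a reacting atom, and one whose fluorinated group stands one atom away from a reacting atom.

Now we turn to the right-hand side. We count a four-membered ring there. Going round it we meet C7, C5, O3 and C4. The ethyl group stays on C7, C5 keeps its carbonyl oxygen, and C4 is now doubly bonded, outside the ring, to the carbon that bears the trifluoromethyl group. Two bonds form: C7-C4 and C5-O3. C7-C5 drops to a single bond, and so does C4-O3. As drawn, from left to right, this step is a [2+2] cycloaddition of two ketenes to a 4-alkylidene beta-lactone (the diketene type).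

What would one expect from these structures alone? The forecaster reasoned that the ethyl group would make C7 the nucleophilic end of its ketene. The forecaster thought that the trifluoromethyl group would pull electron density away from C4. Attack of C7 on C4 should then be the natural first event, with negative charge building on O3 and positive character on C5. The forecaster expected O3 to swing onto C5 only once the carbon-carbon bond had come a good way. It pictured a single saddle followed by a second phase of ring closure with no separate intermediate, and it concluded that the path would run in two stages. The forecaster judged that the transition state would sit roughly midway and would be central. The forecaster argued that the substituents would stabilise the separated charge at both ends. It reasoned that the barrier should be kept down by that stabilisation.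

Now we walk the path from the reactant end to the product end, and two conventions go in the corner of the board. The level is B3LYP-D3(BJ)/def2-SVP in the gas phase and the energies are given in electronic energy, unless something else is named; a barrier is counted from the complex of the two partners. The charges are IAO charges and the bond orders are of Wiberg's kind, in the IAO basis.

Where on the stretch of changing bonds does the saddle point stand? The transition state lies at 50% of the stretch of the path in which the bonds change. The blind forecast that the transition state would be central holds: judged by how far the bond changes have come, the transition state is central. What is there to look at in the molecule at that point? We look at the two contacts that close the ring: at 50% of the stretch of the path in which the bonds change the electronic energy at B3LYP-D3(BJ)/def2-SVP in the gas phase is 15.1 kcal/mol above the complex of the two partners, with C7-C4 at 1.65 Å (bond order 0.73), C5-O3 at 2.41 Å (0.11).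

How high is that saddle? It carries a barrier in electronic energy above the complex of the two partners at B3LYP-D3(BJ)/def2-SVP in the gas phase that comes to 15.1 kcal/mol. Beside it stands a barrier in electronic energy above the complex of the two partners at ωB97M-V/def2-TZVP//B3LYP-D3(BJ)/def2-SVP in the gas phase that comes to 14.1 kcal/mol. The blind forecast of 23.0 kcal/mol for the barrier in electronic energy above the complex of the two partners at B3LYP-D3(BJ)/def2-SVP in the gas phase came out 7.9 kcal/mol too high.

Do the two bonds change together or one after the other? Let us take the saddle itself: at the transition state, C7-C4 is further along than C5-O3. Then we follow each bond along the stretch: C7-C4 is half changed at 35% of the stretch of the path in which the bonds change, and C5-O3 is half changed at 73% of that stretch. For the sequence of the two bonds, the blind forecast that C7-C4 would change before C5-O3 along the path holds: along the path C7-C4 changes before C5-O3. The forecast that the path would run in two stages does not hold: the path runs in one stage.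

Our eye now moves on along the path, to the same two contacts: at 99% of the stretch of the path in which the bonds change the electronic energy at B3LYP-D3(BJ)/def2-SVP in the gas phase is 10.9 kcal/mol below the complex of the two partners, with C7-C4 at 1.51 Å (bond order 0.97), C5-O3 at 1.46 Å (0.88). Note that the point at 99% of that stretch is not the path's end: its energy stands 16.0 kcal/mol above the minimum at the product end of the path. The calculation gives a reaction energy of -26.9 kcal/mol in electronic energy between the minima at the two ends of the path at B3LYP-D3(BJ)/def2-SVP in the gas phase.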